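Notes to self on what "the barrier" means for this cycloaddition. Start from the drawings. The diene `CO/[CH:4]=[CH:2]/[CH:7]=[CH2:1]` carries a methoxy group on C4, while C1 is a plain methylene end. The alkene partner `O=C[C:6](Br)=[CH2:3]` has a bromine and an aldehyde group on C6, and C3 is a methylene end. The product `CO[C@H:4]1[CH:2]=[CH:7][CH2:1][C@@:6](Br)(C=O)[CH2:3]1` is a six-membered carbocycle. C1-C6 forms and C4-C3 forms. C7-C2 rises to a double bond. C1-C7, C2-C4 and C6-C3 each drop to a single bond. At the saddle point the reacting atoms make a ring of six, endo, with the aldehyde carbonyl group s-cis to the reacting C6-C3 double bond.

The forecaster reasoned that the methoxy group feeds density into the diene while the aldehyde group pulls density out of the alkene partner, so that the barrier should lie below that of an unsubstituted pair. It reasoned that this way of joining the ends would not collect the whole polar benefit. The forecaster thought that bond formation at C6 would be costly because C6 becomes quaternary. For the reaction energy, the forecaster argued that trading two pi bonds for two sigma bonds should release a lot of energy. It expected this release to be trimmed by the lost conjugation of the enal and by the quaternary centre.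

One reminder before any numbers, on a term that comes up further down. In the treatment of soft vibrations named after Grimme, every vibration gets an entropy between the harmonic-oscillator and free-rotor values, leaning toward the rotor as the vibration gets softer, and everything apart from the entropy stays harmonic.

Convention for everything below: energies are given in electronic energy at ωB97M-V/def2-TZVP//B3LYP-D3(BJ)/def2-SVP in the gas phase, unless something else is named, and a barrier is counted from the separated molecules. The reference value for this saddle point is a barrier in electronic energy above the separated molecules at ωB97M-V/def2-TZVP//B3LYP-D3(BJ)/def2-SVP in the gas phase that comes to 17.5 kcal/mol. On the height, the blind forecast of 14.0 kcal/mol for the barrier in electronic energy above the separated molecules at ωB97M-V/def2-TZVP//B3LYP-D3(BJ)/def2-SVP in the gas phase was 3.5 kcal/mol too low. The blind forecast of -33.0 kcal/mol for the reaction energy in electronic energy between the separate, relaxed molecules of the two sides at ωB97M-V/def2-TZVP//B3LYP-D3(BJ)/def2-SVP in the gas phase was 11.2 kcal/mol too high.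

Now the kinds of energy, one after another. Going from electronic energy to electronic energy with zero-point energy at B3LYP-D3(BJ)/def2-SVP in the gas phase raises the barrier, counted from the separated molecules, by 1.6 kcal/mol. For the thermal correction, going from electronic energy to enthalpy at B3LYP-D3(BJ)/def2-SVP in the gas phase moves the barrier, counted from the separated molecules, by 0.9 kcal/mol, which counts as about the same. The next kind gives a barrier in free energy (harmonic, 1 atm) above the separated molecules at ωB97M-V/def2-TZVP//B3LYP-D3(BJ)/def2-SVP in the gas phase that comes to 32.5 kcal/mol. With the treatment from the reminder I note a barrier in free energy (low modes after Grimme, 1 atm) above the separated molecules at ωB97M-V/def2-TZVP//B3LYP-D3(BJ)/def2-SVP in the gas phase that comes to 33.1 kcal/mol. Changing the standard state of the harmonic value leaves a barrier in free energy (harmonic, 1 M) above the separated molecules at ωB97M-V/def2-TZVP//B3LYP-D3(BJ)/def2-SVP in the gas phase that comes to 30.6 kcal/mol, and with both changes applied there is a barrier in free energy (low modes after Grimme, 1 M) above the separated molecules at ωB97M-V/def2-TZVP//B3LYP-D3(BJ)/def2-SVP in the gas phase that comes to 31.2 kcal/mol.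

Then the level of theory, geometries untouched: on the geometries optimised at B3LYP-D3(BJ)/def2-SVP, the saddle point's and those of the minima on both sides, the barrier in electronic energy above the separated molecules in the gas phase comes to 10.9 kcal/mol at B3LYP-D3(BJ)/def2-SVP, 21.2 kcal/mol at B3LYP/6-31G(d), 10.4 kcal/mol at B3LYP-D3(BJ)/6-31G(d), 13.0 kcal/mol at M06-2X/6-31G(d) and 17.5 kcal/mol at ωB97M-V/def2-TZVP. As shifts, set against B3LYP-D3(BJ)/def2-SVP, B3LYP/6-31G(d)//B3LYP-D3(BJ)/def2-SVP raises the barrier, counted from the separated molecules, by 10.3 kcal/mol, both in electronic energy in the gas phase. Also, set against B3LYP-D3(BJ)/def2-SVP, B3LYP-D3(BJ)/6-31G(d)//B3LYP-D3(BJ)/def2-SVP moves the barrier, counted from the separated molecules, by 0.5 kcal/mol, which counts as about the same, both in electronic energy in the gas phase. And set against B3LYP-D3(BJ)/def2-SVP, M06-2X/6-31G(d)//B3LYP-D3(BJ)/def2-SVP raises the barrier, counted from the separated molecules, by 2.1 kcal/mol, both in electronic energy in the gas phase.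

Solvent models close the notes. Going from the gas phase to a conductor-like polarizable continuum model of toluene at B3LYP-D3(BJ)/def2-SVP, in electronic energy, moves the barrier, counted from the separated molecules, by 0.7 kcal/mol, which counts as about the same, and going from the gas phase to the SMD (solvation model based on density) continuum model of toluene at B3LYP-D3(BJ)/def2-SVP, in electronic energy, moves the barrier, counted from the separated molecules, by 0.4 kcal/mol, which counts as about the same. Going from the gas phase to a conductor-like polarizable continuum model of acetonitrile at B3LYP-D3(BJ)/def2-SVP, in electronic energy, raises the barrier, counted from the separated molecules, by 1.5 kcal/mol, and going from the gas phase to the SMD (solvation model based on density) continuum model of acetonitrile at B3LYP-D3(BJ)/def2-SVP, in electronic energy, raises the barrier, counted from the separated molecules, by 1.1 kcal/mol.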